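Which bonds have to be made and broken in `N[c:1]1o[cH:9][cH:5][cH:3]1>>N[C@@:1]12O[C@@H:9]1[CH:5]=[CH:3]2`? The class of this step gathers steps that start from one molecule, drawn from a public data set and recomputed at one level, in each of which, as here, a carbon-carbon bond forms, an aromatic carbon-carbon bond becomes a double bond, two aromatic carbon-carbon bonds become single bonds and two aromatic carbon-oxygen bonds become single bonds. Of a structure only the changing bonds, and which of them have an atom in common, decide on membership; 10 non-hydrogen atoms is the largest member's size. Read the labels with me and you have the answer: C1-C9 forms, and no bond breaks. What is the reactant? You are looking at a furan, a five-membered aromatic ring of four carbons and one oxygen, with an amino group on C1; C3, C5 and C9 each carry one hydrogen. Where do the two ends of the new bond sit? C1 and C9 are the two carbons that flank the oxygen, and in the reactant they are linked through that oxygen and through C3 and C5. What happens to the carbon-carbon bonds of the ring? C1-C3 drops to a single bond, C9-C5 drops to a single bond, and C3-C5 rises to a double bond. And what do you get? A fused bicycle in which C1-C9 is the shared edge of two new rings: a three-membered epoxide ring closed by the oxygen, and a four-membered cyclobutene ring closed by C3 and C5. C1 now bears the amino group, the oxygen, C3 and C9, and C9 bears its hydrogen, the oxygen, C1 and C5. B3LYP-D3(BJ)/def2-SVP for energies, geometries and harmonic frequencies alike, an ideal gas at 298.15 K and 1 atm; in this class one molecule passes through the saddle point, and barriers count from the minimum at the reactant end of the path. From electronic to Gibbs free energy a barrier adds three changes: zero-point energy, thermal enthalpy, and entropy times minus the temperature. This step has an electronic barrier of 91.3 kcal/mol; in free energy it stands at 88.1 kcal/mol: a correction of -3.2 kcal/mol. By itself the entropy term is -0.1 kcal/mol: on one molecule's way to the saddle point, translation and nearly all rotation stay as they were. The class is counted over 57 steps: their median correction is -2.7 kcal/mol, and four in five of them fall between -3.5 kcal/mol and -1.8 kcal/mol; the step told here lies inside that range. An estimate for a further step of the class: its electronic barrier with 2.7 kcal/mol taken off, give or take 0.9 kcal/mol; at least four counted steps in five bear that out. For this step the median correction gives 88.6 kcal/mol, the computed barrier 88.1 kcal/mol: a gap of 0.5 kcal/mol, inside the margin.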